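`CC(C)[N:1]=[N+:7]=[N-:6].c1coc([C:3]#[CH:5])c1`

N1-C5 and N6-C3 have to be made, and no bond has to be broken, in `CC(C)[N:1]=[N+:7]=[N-:6].c1coc([C:3]#[CH:5])c1>>CC(C)[n:1]1[n:7][n:6][c:3](-c2ccco2)[cH:5]1`. Reading the labels: N1 carries the isopropyl group, N7 is the middle nitrogen with the plus charge, and N6 is the end nitrogen with the minus charge. On the alkyne, C3 carries the furan ring and C5 carries the hydrogen. So N1 bonds to the carbon with the hydrogen, N6 bonds to the carbon with the furan ring, and the product holds a five-membered ring of N1, N7, N6, C3 and C5. As drawn, from left to right, this step is a 1,3-dipolar cycloaddition of an azide to an alkyne.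

Note to self on the structures: the saddle point and the minima on both sides were optimised at B3LYP-D3(BJ)/def2-SVP, and every other level here is a single point on those structures. At the saddle point the reacting atoms N1, N7, N6, C3 and C5 form a ring. Two questions are open. How high is the barrier for this step? And how far does that number differ from level to level?

Unless something else is named, barriers are counted from the separated molecules and given in electronic energy, in the gas phase, at B3LYP-D3(BJ)/def2-SVP. The starting figure for this step is a barrier that comes to 12.4 kcal/mol in electronic energy above the separated molecules at B3LYP-D3(BJ)/def2-SVP in the gas phase. The reaction itself comes with a -76.5 kcal/mol reaction energy in electronic energy between the separate, relaxed molecules of the two sides at B3LYP-D3(BJ)/def2-SVP in the gas phase.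

Now the single points, one name after another. The first to look at is B3LYP/6-31G(d), whose name opens with the same letters. For the step, this single point has a barrier that comes to 17.6 kcal/mol in electronic energy above the separated molecules at B3LYP/6-31G(d)//B3LYP-D3(BJ)/def2-SVP in the gas phase. Its reaction side shows a -71.7 kcal/mol reaction energy in electronic energy between the separate, relaxed molecules of the two sides at B3LYP/6-31G(d)//B3LYP-D3(BJ)/def2-SVP in the gas phase. From B3LYP-D3(BJ)/def2-SVP to B3LYP/6-31G(d)//B3LYP-D3(BJ)/def2-SVP the barrier, counted from the separated molecules, rises by 5.2 kcal/mol; both barriers are in electronic energy in the gas phase.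

The remaining two names share a stem, and I keep them next to each other in these notes. What does the step cost at ωB97X-D/6-311+G(d,p)? The calculation has a barrier that comes to 18.1 kcal/mol in electronic energy above the separated molecules at ωB97X-D/6-311+G(d,p)//B3LYP-D3(BJ)/def2-SVP in the gas phase. The reaction comes with a -77.7 kcal/mol reaction energy in electronic energy between the separate, relaxed molecules of the two sides at ωB97X-D/6-311+G(d,p)//B3LYP-D3(BJ)/def2-SVP in the gas phase. From B3LYP-D3(BJ)/def2-SVP to ωB97X-D/6-311+G(d,p)//B3LYP-D3(BJ)/def2-SVP the barrier, counted from the separated molecules, rises by 5.7 kcal/mol; both barriers are in electronic energy in the gas phase.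

And at ωB97M-V/def2-TZVP? Here the step carries a barrier that comes to 18.0 kcal/mol in electronic energy above the separated molecules at ωB97M-V/def2-TZVP//B3LYP-D3(BJ)/def2-SVP in the gas phase. On the reaction side stands a -76.9 kcal/mol reaction energy in electronic energy between the separate, relaxed molecules of the two sides at ωB97M-V/def2-TZVP//B3LYP-D3(BJ)/def2-SVP in the gas phase. From B3LYP-D3(BJ)/def2-SVP to ωB97M-V/def2-TZVP//B3LYP-D3(BJ)/def2-SVP the barrier, counted from the separated molecules, rises by 5.6 kcal/mol; both barriers are in electronic energy in the gas phase.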